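A: The forecaster saw the structures, the bonds that change and what was asked, and it saw no number of the calculation.
B: Then show me what it had in front of it.
A: The step as drawn is `C[N:9]([Cl:8])[B-:5]1([c:4]2ccccc2Cl)OCCO1>>C[N:9]([B:5]1OCCO1)[c:4]1ccccc1Cl.[Cl-:8]`.
B: What kind of step is that?
A: As drawn, from left to right, this step is a shift of carbon from boron to nitrogen with loss of chloride.
B: Walk me through the left-hand side. Which atoms matter?
A: C4 is the ring carbon bound to B5, and B5 carries the formal negative charge. Boron has four neighbours there: C4, N9 and two oxygens of its own ring. N9 carries a methyl group and Cl8. A second chlorine stands on the aryl ring, on the atom next to C4.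
B: And the right-hand side?
A: C4 now stands on N9, and nitrogen has three neighbours: C4, B5 and the methyl carbon. Boron has three neighbours and no formal charge. The formal negative charge is now on the free chloride. C4-N9 forms, while C4-B5 breaks and N9-Cl8 breaks.
B: What did the forecaster build on that?
A: The forecaster reasoned that the aryl carbon would migrate with its electron pair onto nitrogen as chloride departed. It argued that boron would relieve its negative charge by becoming tricoordinate. The forecaster judged chloride a reasonable leaving group. It reasoned that the surrounding medium would stabilize the developing charge. The forecaster inferred its barrier from these points.
B: And the shape of the saddle point?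
A: The forecaster expected C4-B5 to be stretched beyond its reactant value and still unbroken. It expected N9-Cl8 to be elongated as well. The forecaster pictured a transition state sitting midway along the path.
B: Now the calculation. On what footing does it stand?
A: The level is B3LYP-D3(BJ)/def2-TZVP//B3LYP-D3(BJ)/ma-def2-SVP (with p functions on hydrogen) in a conductor-like polarizable continuum model of tetrahydrofuran, the energies are given in free energy (low modes after Grimme, 1 M) and a barrier is counted from the minimum at the reactant end of the path, unless something else is named; the geometries were optimised in that medium too.
B: How high is the climb?
A: The calculation gives a barrier of 14.0 kcal/mol at B3LYP-D3(BJ)/def2-TZVP//B3LYP-D3(BJ)/ma-def2-SVP (with p functions on hydrogen) in a conductor-like polarizable continuum model of tetrahydrofuran, in free energy (low modes after Grimme, 1 M), above the minimum at the reactant end of the path. The blind forecast of 14.0 kcal/mol for the barrier in free energy (low modes after Grimme, 1 M) above the minimum at the reactant end of the path at B3LYP-D3(BJ)/def2-TZVP//B3LYP-D3(BJ)/ma-def2-SVP (with p functions on hydrogen) in a conductor-like polarizable continuum model of tetrahydrofuran proved exactly right, which counts as a hit.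
B: And the whole step, from end to end?
A: The step comes out with a -66.2 kcal/mol reaction energy at B3LYP-D3(BJ)/def2-TZVP//B3LYP-D3(BJ)/ma-def2-SVP (with p functions on hydrogen) in a conductor-like polarizable continuum model of tetrahydrofuran, in free energy (low modes after Grimme, 1 M), between the minima at the two ends of the path. The path runs in one stage.
B: Take the bonds one at a time. What happens between the ring carbon and boron?
A: The optimised structures have C4-B5 measuring 1.65 Å at the reactant end of the path and C4-B5 measuring 1.76 Å at the transition state. The forecast of 1.95 Å for C4-B5 proved 0.19 Å too long.
B: The bond from nitrogen to chlorine?
A: Here the path runs from N9-Cl8 measuring 1.82 Å at the reactant end of the path to N9-Cl8 measuring 2.41 Å at the transition state. The forecast of 2.35 Å for N9-Cl8 proved 0.06 Å too short, which counts as a hit.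
B: What about the bond forming between the ring carbon and nitrogen?
A: The computed geometries have C4-N9 measuring 2.17 Å and C4-N9 measuring 1.42 Å at the product end of the path.
B: Lengths are one yardstick. What is the other?
A: By bond order is meant the Wiberg bond order in the IAO basis, by charge the IAO charge, at B3LYP-D3(BJ)/ma-def2-SVP (with p functions on hydrogen). The structure at the saddle carries a C4-N9 bond order of 0.28 at the transition state, a C4-B5 bond order of 0.60 and an N9-Cl8 bond order of 0.37. Beside them stands an N9-B5 bond order of 0.97.
B: Set the two breaking bonds side by side.
A: The bond order of C4-B5 at the transition state, 0.60, is larger than that of N9-Cl8, 0.37.
B: What do the atoms at the chlorine end carry?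
A: On the leaving atom the path runs from a charge of -0.12 e on Cl8 at the reactant end of the path to a charge of -0.65 e on Cl8 at the transition state. On nitrogen it runs from a charge of -0.35 e on N9 at the reactant end of the path to a charge of -0.21 e on N9 at the transition state.
B: And the two atoms at the other end?
A: The ring carbon goes from a charge of -0.12 e on C4 at the reactant end of the path to a charge of -0.07 e on C4 at the transition state. Boron goes from a charge of 0.36 e on B5 at the reactant end of the path to a charge of 0.41 e on B5 at the transition state.
B: How far has each bond come, then?
A: Start with the two bonds at the ring carbon: C4-N9 has covered 26% of the way to its product bond order, and C4-B5 has covered 29% of the way to its product bond order. Then comes the bond to chlorine: N9-Cl8 has covered 59% of the way to its product bond order. On average the three forming and breaking bonds stand at 38% of their change in bond order. The calculation also has a synchronicity of 0.72 at the transition state.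
B: Where does that put the saddle point on the path?
A: The blind forecast that the transition state would be central does not hold: the transition state is early.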